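Given `O=[N+]([O-])c1ccc(-c2cc[c:3](-[c:2]3[n:4][o:9][c:1](=O)[o:6]3)cc2)cc1>>O=[C:1]=[O:9].O=[N+]([O-])c1ccc(-c2cc[c:3]([N:4]=[C:2]=[O:6])cc2)cc1`, which bonds are made and which are broken, between which labelled atoms, and what is each molecule on the two sides?

The step drawn here, read from left to right, is a loss of carbon dioxide from a dioxazolone to an isocyanate (the Lossen type).

Three bonds break and one forms. C3-N4 forms; C3-C2 breaks, N4-O9 breaks, and C1-O6 breaks. In the drawing, C2-O6 also rises to a double bond, and O9-C1 rises to a double bond.

The reactant holds a five-membered ring, which runs from C2 through N4, O9, C1 and O6 and back to C2. C1 is the carbonyl carbon of that ring, with an unlabelled oxygen outside the ring as well as the ring oxygens O9 and O6. C2 is the ring carbon that bears the aryl substituent, and N4 bears no hydrogen. C3 belongs to a benzene ring. Para to C3, this ring carries a second benzene ring, and that second ring has a nitro group para to the bond between the rings.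

The product side holds two separate molecules. One is carbon dioxide, in which C1 keeps its unlabelled oxygen and has O9 as its other oxygen. The other is the isocyanate, an open chain of N4, C2 and O6. C3 passes from C2 to N4 and brings both benzene rings and the nitro group with it, and O6 ends as the terminal oxygen on C2.

The geometries come from B3LYP-D3(BJ)/def2-SVP and stay the same at both levels; the comparison is of electronic energies in the gas phase; reaction energies are differences between the separate, relaxed molecules of the two sides.

This step's reaction energy is -45.1 kcal/mol at B3LYP/def2-SVP and -41.6 kcal/mol at B3LYP-D3(BJ)/def2-SVP: a shift of +3.5 kcal/mol.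

In this class, with 256 steps counted, the median shift is +3.5 kcal/mol and eight of ten fall between +3.2 kcal/mol and +4.2 kcal/mol; this step, one of those counted, lies inside that span.

For a further step in this class, its reaction energy at B3LYP/def2-SVP plus 3.5 kcal/mol stands for the one at B3LYP-D3(BJ)/def2-SVP, give or take 0.7 kcal/mol, as far as that span reaches from the median; what the margin covers is the shift's spread among the counted steps, not the error of either level.

Worked on this step, -45.1 kcal/mol plus 3.5 kcal/mol makes -41.6 kcal/mol: the value at B3LYP-D3(BJ)/def2-SVP, to the tenth.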